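`C[N:3]([CH:7]=O)[C:9](=O)[NH2:1]`

Question: in the splitting of one molecule into two below, which bonds change between which atoms, what does the barrier come to in two kinds of calculation, and what is to be allowed for on a next step of the same kind? On N3 of `C[N:3]([CH:7]=O)[C:9](=O)[NH2:1]` sit a methyl group, the formyl carbon C7 and the carbonyl carbon C9, and C9 also bears the amino nitrogen N1; the products as drawn are `C[N:3]=[C:9]=O` and `O=[CH:7][NH2:1]`. The bonds that change in this step: a carbon-nitrogen bond forms, two carbon-nitrogen bonds break and a carbon-nitrogen single bond becomes a double bond; the members of its class, steps that start from one molecule, drawn from a public data set and recomputed here, share this pattern. For the class it counts which bonds change and which of them share an atom, nothing else in the molecule; no member has more than 10 non-hydrogen atoms. The reactant is a urea: C9 carries its oxygen and two nitrogens, N1 with two hydrogens and N3 with none. C7 is the carbon of a formyl group, with one hydrogen and one oxygen, and three bonds separate it from N1 in the reactant. In the same step N1-C7 forms, C9-N1 breaks, N3-C7 breaks and N3-C9 rises to a double bond. At the saddle point N1, C7, N3 and C9 form a ring of four atoms. The new molecules are methyl isocyanate, in which N3 now bears the methyl group and a double bond to C9, and formamide, in which C7 now bears N1. On geometries from B3LYP-D3(BJ)/def2-SVP throughout: electronic energies in the gas phase, with barriers from the minimum at the reactant end of the path. Between M06-2X/def2-TZVP and ωB97M-V/def2-TZVP this step's barrier moves by -0.9 kcal/mol: from 56.4 kcal/mol to 55.5 kcal/mol. That move has a median of -1.2 kcal/mol in its class (162 steps computed alike) and runs from -1.9 kcal/mol to -0.5 kcal/mol in eight of ten: this step lies inside that span. What carries over to a next step computed alike is the barrier at M06-2X/def2-TZVP plus the class's median, with an allowance of 0.7 kcal/mol, as an estimate of the barrier at ωB97M-V/def2-TZVP: in the class itself that held for eight of ten or more of the steps. This step's own barriers, 56.4 kcal/mol at M06-2X/def2-TZVP and 55.5 kcal/mol at ωB97M-V/def2-TZVP, differ by 0.9 kcal/mol; with the median added the sum reads 55.2 kcal/mol and misses by 0.3 kcal/mol: within the allowance. The 162 steps counted include this step.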